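The groups on and next to the reacting atoms can be read straight from the drawing: `CCC[C:7]1=[C:9](C(F)(F)F)[CH2:6][N:3]=[N:4][CH2:1]1>>CCC[C:7]([C:9](C(F)(F)F)=[CH2:6])=[CH2:1].[N:3]#[N:4]`.

The step drawn here, read from left to right, is a retro-Diels-Alder loss of dinitrogen from a 3,6-dihydropyridazine to a diene.

The reactant is a six-membered ring in which N3 and N4 are joined by a double bond. Each nitrogen has a methylene carbon as its ring neighbour: C6 on N3, C1 on N4. Beyond their ring bonds, these two carbons carry hydrogens alone. The ring's carbon-carbon double bond is C9-C7. C7, bonded to C1, bears a propyl chain; C9, bonded to C6, bears the trifluoromethyl group. Two bonds break: C6-N3 and C1-N4. The two nitrogens leave as dinitrogen, a separate small molecule, and N4-N3 becomes a triple bond. In the carbon chain, C6-C9 rises to a double bond, C7-C1 rises to a double bond, and C9-C7 drops to a single bond. The product is an open-chain diene with C1 and C6 as its methylene ends.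

Every barrier here is an electronic energy at B3LYP-D3(BJ)/def2-SVP; the zero of every barrier is the reactant at its lowest located minimum; nothing was optimised in a solvent model: the gas-phase geometries are kept, and the energy in such a model is computed on them as they are. The barrier of this step is 10.8 kcal/mol in the gas phase, 12.9 kcal/mol in a conductor-like polarizable continuum model of acetonitrile, a shift of +2.1 kcal/mol with the change of medium. Across the 345 steps counted in this class, the median of the shifts is +1.9 kcal/mol, and +0.8 kcal/mol to +2.3 kcal/mol is the span of eight in ten; this step, itself counted, lies within that span. Turning to a further step of this class, to get the barrier in the conductor-like model of acetonitrile, add 1.9 kcal/mol to the one in the gas phase, the margin being 1.1 kcal/mol, the span's greatest distance from the median; that margin is on the change of medium alone; the margin of this class is larger than half of its median shift (1.1 kcal/mol against 1.9 kcal/mol): in eight of ten counted steps the barrier shifts the same way, by +0.8 kcal/mol at one end and +2.3 kcal/mol at the other. Worked through for this step, 10.8 kcal/mol plus 1.9 kcal/mol equals 12.7 kcal/mol; computed in the conductor-like model of acetonitrile, the barrier is 12.9 kcal/mol, a distance of 0.2 kcal/mol, inside the margin; had nothing been added, 2.1 kcal/mol would lie between the two.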